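Draw the reactant as `N#C[C:7]1=[C:5](c2ccc(F)cc2)[C@@H:9]2O[C@H:2]1[CH:3]=[CH:6]2` and the groups are easy to place. C9 and C2 are the two bridgehead carbons, each bonded to the bridging oxygen. Two two-carbon bridges run between them. One is the double bond between C5 and C7: C5, next to C9, carries the fluorophenyl group, and C7, next to C2, carries the cyano group. The other is the double bond between C3 and C6, which carries only hydrogens.

The molecule can come apart in two ways, and each way breaks two bonds. In the loss of more substituted bridge path, `N#C[C:7]1=[C:5](c2ccc(F)cc2)[C@@H:9]2O[C@H:2]1[CH:3]=[CH:6]2>>N#C[C:7]#[C:5]c1ccc(F)cc1.o1[cH:9][cH:6][cH:3][cH:2]1`, C9-C5 and C2-C7 break: the substituted bridge leaves as an alkyne bearing both groups, and the rest closes up to plain furan. In the loss of less substituted bridge path, `N#C[C:7]1=[C:5](c2ccc(F)cc2)[C@H:9]2O[C@@H:2]1[CH:3]=[CH:6]2>>N#C[c:7]1[c:5](-c2ccc(F)cc2)[cH:9]o[cH:2]1.[CH:6]#[CH:3]`, C9-C6 and C2-C3 break: the bare bridge leaves as acetylene, and the cyano and fluorophenyl groups stay on a furan ring. The reactants drawn for the two paths are mirror images, and either enantiomer can take either path.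

The forecaster reasoned that the decisive factor should be what sits on the carbons whose bonds break. It reasoned that stretching C9-C5 and C2-C7 would give the C5-C7 link triple-bond character, conjugated with both the aryl ring and the cyano group. It thought that this electron-poor, polarised unit would be a good partner for the fragmentation and would bring the transition state down. It expected plain acetylene to have no such conjugating group, and it mistakenly judged that the carbons bearing the cyano and aryl groups would be mere spectators on that path, when in fact their double bond takes part in forming the aromatic furan. The forecaster expected that the loss of the substituted bridge would have the lower barrier. The forecaster reasoned that both paths would be concerted fragmentations of one framework and that the gap between the barriers should be moderate.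

Unless something else is named, an energy here is an electronic energy at ωB97M-V/def2-TZVP on geometries from B3LYP-D3(BJ)/def2-SVP in the gas phase, and a barrier is counted from the reactant at its lowest located minimum. The blind forecast that the loss of more substituted bridge path would have the lower barrier holds: the barrier in electronic energy above the reactant at its lowest located minimum at ωB97M-V/def2-TZVP//B3LYP-D3(BJ)/def2-SVP in the gas phase on the loss of less substituted bridge path, 43.6 kcal/mol, is higher than that on the loss of more substituted bridge path, 40.0 kcal/mol. On the size of the gap, the blind forecast of 6.0 kcal/mol for the gap by which the loss of more substituted bridge path would lie below the other, both barriers taken in electronic energy above the reactant at its lowest located minimum at ωB97M-V/def2-TZVP//B3LYP-D3(BJ)/def2-SVP in the gas phase, came out 2.4 kcal/mol too large.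

Now to what each transition state looks like, bond by bond. The bond orders are of Wiberg's kind, in the IAO basis, at B3LYP-D3(BJ)/def2-SVP. Take the bonds to C5 and C7: C9-C5 stands at 54% of its change in bond order at the transition state of the loss of more substituted bridge path, and C2-C7 stands at 66% of its change in bond order. The two breaking bonds have made 60% of their change in bond order on average. Over on the bare bridge, C9-C6 stands at 62% of its change in bond order at the transition state of the loss of less substituted bridge path, and C2-C3 stands at 60% of its change in bond order. C9-C6 and C2-C3 are about equally far along at the transition state of the loss of less substituted bridge path, and the two breaking bonds have made 61% of their change in bond order on average at the transition state of the loss of less substituted bridge path. The transition state is late in both paths.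

Setting the two paths side by side, the barrier in electronic energy above the reactant at its lowest located minimum at ωB97M-V/def2-TZVP//B3LYP-D3(BJ)/def2-SVP in the gas phase of the loss of less substituted bridge path lies 3.6 kcal/mol above that of the loss of more substituted bridge path. With that gap in hand, the loss of more substituted bridge path is favoured over the loss of less substituted bridge path, of the paths computed.

How do the two transition states compare in the breaking of their bonds? The mean share of their change in bond order that the two breaking bonds have made at the transition state of the loss of more substituted bridge path, 60%, and that at the transition state of the loss of less substituted bridge path, 61%, are about the same. The balance between the two breaking bonds on each path is the next thing to set side by side: the synchronicity at the transition state of the loss of more substituted bridge path, 0.90, is smaller than that at the transition state of the loss of less substituted bridge path, 0.98. The products come next: the reaction energy in electronic energy between the separate, relaxed molecules of the two sides at ωB97M-V/def2-TZVP//B3LYP-D3(BJ)/def2-SVP in the gas phase on the loss of more substituted bridge path, 17.7 kcal/mol, is lower than that on the loss of less substituted bridge path, 19.6 kcal/mol. One further pair of barriers remains: the barrier in electronic energy above the reactant at its lowest located minimum at B3LYP-D3(BJ)/def2-SVP in the gas phase on the loss of more substituted bridge path, 33.2 kcal/mol, is lower than that on the loss of less substituted bridge path, 40.1 kcal/mol.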